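`C[B:4](C)[CH2:8][C:5](C(F)F)=[O:6]`

B4-O6 has to form. B4-C8 has to break. Both changes stand in the reaction as drawn: `C[B:4](C)[CH2:8][C:5](C(F)F)=[O:6]>>C[B:4](C)[O:6][C:5](C(F)F)=[CH2:8]`. The step drawn here, read from left to right, is a 1,3-shift of boron from carbon to oxygen in an alpha-boryl ketone.

The reactant is a neutral molecule with no formal charge on any atom. Boron B4 has three carbon neighbours: the carbons of two methyl groups and the methylene carbon C8. C8 carries two hydrogens and joins B4 to the carbonyl carbon C5. C5 has three neighbours: C8, the oxygen O6 and the carbon of a difluoromethyl group, which bears two fluorines and one hydrogen. O6 is bonded to C5 alone, by a double bond, and the reactant as drawn has no bond between O6 and boron. The chain of reacting atoms runs B4, C8, C5, O6, and the new bond joins its two ends.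

Four bonds along this chain change. B4-O6 forms. B4-C8 breaks. C8-C5 rises to a double bond. C5-O6 drops to a single bond. The bonds to the two methyl groups, to the difluoromethyl group and to the hydrogens on C8 stay as drawn. The product is an isomer of the reactant. New in it are the link between boron and oxygen and the carbon-carbon double bond: B4 bears two methyl groups and O6, O6 bridges B4 and C5, and C8 is a methylene end.

B3LYP-D3(BJ)/def2-SVP, gas phase, for energies, geometries and harmonic frequencies alike; in this class one molecule passes through the saddle point, and both barriers count from the reactant at its lowest located minimum. Added here is the change in zero-point energy, the energy that a molecule's vibrations keep even at absolute zero. In electronic energy 16.0 kcal/mol, with zero-point energy 15.8 kcal/mol: this reaction's correction comes to -0.2 kcal/mol. 59 reactions of the class are counted: their median correction is -0.8 kcal/mol, and four of five run from -2.0 kcal/mol to -0.1 kcal/mol. For a further reaction of the class: its electronic barrier less 0.8 kcal/mol, margin 1.2 kcal/mol: enough in at least four of five counted reactions. For this reaction the median correction gives 15.2 kcal/mol, the computed barrier 15.8 kcal/mol: a gap of 0.6 kcal/mol, inside the margin.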